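Student: How much does the barrier of this step between an amide and an aldehyde depend on the kind of calculation, and what do I allow for on a next step of its class?

Tutor: Let us begin with the step as drawn: `C[C:7](=O)[NH2:3].C[CH:8](C)[CH:6]=O>>C[C:7](=O)[CH:8](C)C.O=[CH:6][NH2:3]`. By its class are meant the steps of two public data sets, computed anew, that share its pattern of bonds formed, broken and changed in order between the same elements.

Take the left side. The molecule `C[C:7]([NH2:3])=O` is acetamide: C7 carries a methyl group, a carbonyl oxygen and the amino nitrogen N3, and N3 carries two hydrogens. The molecule `C[CH:8](C)[CH:6]=O` is isobutyraldehyde: the aldehyde carbon C6 carries a hydrogen, a carbonyl oxygen and its neighbour C8, and C8 carries two methyl groups and a hydrogen. Of the four reacting atoms, C7 and C6 are carbonyl carbons, N3 is an amino nitrogen, and C8 is a saturated carbon next to a carbonyl group.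

Four bonds change in this step. C8-C7 forms and C6-N3 forms, while C8-C6 breaks and C7-N3 breaks. At the saddle point the reacting atoms form a ring of four atoms, running through C7, N3, C6 and C8. Around them, the methyl group on C7, the two methyl groups and the hydrogen on C8, the hydrogen on C6, the two hydrogens on N3 and both carbonyl oxygens stay as drawn.

What is new on the right is one carbon-carbon bond and one carbon-nitrogen bond. C7 now bears C8 in place of N3: this is the ketone `C[C:7](=O)[CH:8](C)C`. C6 now bears N3 in place of C8: this is `NC=O`, formamide.

Counted from the separated molecules: electronic energies, gas phase, geometries from B3LYP-D3(BJ)/def2-SVP throughout. This step's barrier is 74.5 kcal/mol at M06-2X/def2-TZVP and 76.0 kcal/mol at ωB97M-V/def2-TZVP: it moves by +1.5 kcal/mol. The class's own record, 34 steps computed alike: a median move of +1.3 kcal/mol, eight of ten from +0.6 kcal/mol to +1.8 kcal/mol: this step lies inside that span. What to allow for on a next step of this class computed alike: 0.7 kcal/mol around the barrier at M06-2X/def2-TZVP with the class's median added, as in eight of ten or more of these steps. This step's own sum, 75.8 kcal/mol, misses its barrier at ωB97M-V/def2-TZVP by 0.2 kcal/mol: within the allowance; without the median added the miss is 1.5 kcal/mol; this step is one of the 34 steps counted.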